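The first molecule, `[CH2:3]=[CH:9][C:1](=[CH2:4])S(C)(=O)=O`, carries a methylsulfonyl group on C1. That carbon is bonded to the methylene end C4 and to C9, which in turn carries the methylene end C3. The second molecule, `[CH2:5]=[C:2](F)C=O`, holds a fluorine atom and a formyl group on C2, and C2 is doubly bonded to the methylene carbon C5. The step as drawn is `CS(=O)(=O)[C:1]([CH:9]=[CH2:3])=[CH2:4].O=C[C:2](F)=[CH2:5]>>CS(=O)(=O)[C:1]1=[CH:9][CH2:3][C@:2](F)(C=O)[CH2:5][CH2:4]1`. Two bonds form, C3-C2 and C4-C5, and a six-membered ring closes in the product, with the methylsulfonyl group still on C1. In the same step C2-C5 drops to a single bond, C1-C4 drops to a single bond, C3-C9 drops to a single bond, and C9-C1 rises to a double bond. The step drawn here, read from left to right, is a Diels-Alder reaction.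

The saddle point of this step and the minima on both sides were optimised at B3LYP-D3(BJ)/def2-SVP in the gas phase. At that saddle point the reacting atoms form a ring of six atoms; it is exo, with the formyl group as the reference group, and s-cis in the carbonyl group on C2. Every other level in this discussion is a single point on those geometries. What barrier does each of these levels assign to this one saddle point? What reaction energy goes with each? And how far does each barrier lie from the one at the level of the geometry?

Unless something else is named, barriers are counted from the separated molecules and given in electronic energy, in the gas phase, at B3LYP-D3(BJ)/def2-SVP. The optimised saddle point itself carries a barrier that comes to 7.8 kcal/mol above the separated molecules, in electronic energy at B3LYP-D3(BJ)/def2-SVP in the gas phase. Taking the other levels one basis set after another, the calculation gives a barrier that comes to 16.5 kcal/mol above the separated molecules, in electronic energy at B3LYP/def2-SVP//B3LYP-D3(BJ)/def2-SVP in the gas phase. Next comes a barrier that comes to 12.4 kcal/mol above the separated molecules, in electronic energy at ωB97X-D/def2-SVP//B3LYP-D3(BJ)/def2-SVP in the gas phase. A change of basis set brings a barrier that comes to 11.0 kcal/mol above the separated molecules, in electronic energy at M06-2X/6-31G(d)//B3LYP-D3(BJ)/def2-SVP in the gas phase. The last of the single points then supplies a barrier that comes to 8.2 kcal/mol above the separated molecules, in electronic energy at PBE0-D3(BJ)/def2-TZVP//B3LYP-D3(BJ)/def2-SVP in the gas phase.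

Now the reaction energies, taken in the same sequence. For the optimised minima the calculation reports a -50.5 kcal/mol reaction energy between the separate, relaxed molecules of the two sides, in electronic energy at B3LYP-D3(BJ)/def2-SVP in the gas phase. The first single point assigns the step a -44.1 kcal/mol reaction energy between the separate, relaxed molecules of the two sides, in electronic energy at B3LYP/def2-SVP//B3LYP-D3(BJ)/def2-SVP in the gas phase. The second assigns it a -58.2 kcal/mol reaction energy between the separate, relaxed molecules of the two sides, in electronic energy at ωB97X-D/def2-SVP//B3LYP-D3(BJ)/def2-SVP in the gas phase. With the third, the step carries a -56.4 kcal/mol reaction energy between the separate, relaxed molecules of the two sides, in electronic energy at M06-2X/6-31G(d)//B3LYP-D3(BJ)/def2-SVP in the gas phase. The fourth closes the series with a -55.8 kcal/mol reaction energy between the separate, relaxed molecules of the two sides, in electronic energy at PBE0-D3(BJ)/def2-TZVP//B3LYP-D3(BJ)/def2-SVP in the gas phase.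

That leaves the gap between each barrier and the one at the level of the geometry, again in the same sequence. From B3LYP-D3(BJ)/def2-SVP to B3LYP/def2-SVP//B3LYP-D3(BJ)/def2-SVP the barrier, counted from the separated molecules, rises by 8.7 kcal/mol; both barriers are in electronic energy in the gas phase. Next in the sequence, from B3LYP-D3(BJ)/def2-SVP to ωB97X-D/def2-SVP//B3LYP-D3(BJ)/def2-SVP the barrier, counted from the separated molecules, rises by 4.6 kcal/mol; both barriers are in electronic energy in the gas phase. Then, with the change of basis set, from B3LYP-D3(BJ)/def2-SVP to M06-2X/6-31G(d)//B3LYP-D3(BJ)/def2-SVP the barrier, counted from the separated molecules, rises by 3.2 kcal/mol; both barriers are in electronic energy in the gas phase. Finally, from B3LYP-D3(BJ)/def2-SVP to PBE0-D3(BJ)/def2-TZVP//B3LYP-D3(BJ)/def2-SVP the barrier, counted from the separated molecules, moves by 0.4 kcal/mol: the two values count as about the same; both barriers are in electronic energy in the gas phase.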